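I start with what is drawn. The first molecule, `[CH:1]#[N+:4][CH2-:9]`, is three atoms long: C1, then N4 with a formal positive charge, then the methylene end C9 with a formal negative charge. The second, `O=[N+]([O-])/[CH:5]=[CH:3]/C1CC1`, is an alkene with a nitro group on C5 and a cyclopropyl ring on C3. The product is `O=[N+]([O-])[C@H:5]1[CH2:9][N:4]=[CH:1][C@@H:3]1C1CC1`. C1-C3 forms and C9-C5 forms, C1-N4 drops from a triple to a double bond, and C3-C5 drops to a single bond. The new ring of the product has five members.

What would one expect from the drawing alone? The forecaster reasoned that the nitro group makes the alkene a very good acceptor. It reasoned that the three-atom partner is high in energy and has little to lose in distortion. The climb should then be low for a cycloaddition. The forecaster argued that two pi bonds become two sigma bonds plus a carbon-nitrogen double bond in a ring, so the step should release much energy.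

Now I need energies, and a convention: unless something else is named, an energy here is an electronic energy at ωB97M-V/def2-TZVP on geometries from B3LYP-D3(BJ)/def2-SVP in the gas phase, and a barrier is counted from the separated molecules. For the saddle point the calculation finds a 1.2 kcal/mol barrier in electronic energy above the separated molecules at ωB97M-V/def2-TZVP//B3LYP-D3(BJ)/def2-SVP in the gas phase. The blind forecast of 6.0 kcal/mol for the barrier in electronic energy above the separated molecules at ωB97M-V/def2-TZVP//B3LYP-D3(BJ)/def2-SVP in the gas phase was 4.8 kcal/mol too high. Across the whole step I get a reaction energy of -75.0 kcal/mol in electronic energy between the separate, relaxed molecules of the two sides at ωB97M-V/def2-TZVP//B3LYP-D3(BJ)/def2-SVP in the gas phase. On the reaction energy, the blind forecast of -60.0 kcal/mol for the reaction energy in electronic energy between the separate, relaxed molecules of the two sides at ωB97M-V/def2-TZVP//B3LYP-D3(BJ)/def2-SVP in the gas phase was 15.0 kcal/mol too high.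

That was one way to quote the barrier. I change the kind of energy. With vibrations at their lowest level included, going from electronic energy to electronic energy with zero-point energy at B3LYP-D3(BJ)/def2-SVP in the gas phase raises the barrier, counted from the separated molecules, by 1.3 kcal/mol. The enthalpy of activation is the electronic climb plus zero-point and thermal corrections, taken as the difference between saddle point and starting point. Here it comes out as a 1.9 kcal/mol barrier in enthalpy above the separated molecules at ωB97M-V/def2-TZVP//B3LYP-D3(BJ)/def2-SVP in the gas phase. Next is the free energy, where I find a 14.4 kcal/mol barrier in free energy (harmonic, 1 atm) above the separated molecules at ωB97M-V/def2-TZVP//B3LYP-D3(BJ)/def2-SVP in the gas phase. Treating the low modes differently yields a 14.8 kcal/mol barrier in free energy (low modes after Grimme, 1 atm) above the separated molecules at ωB97M-V/def2-TZVP//B3LYP-D3(BJ)/def2-SVP in the gas phase. Changing the standard state leaves a 12.5 kcal/mol barrier in free energy (harmonic, 1 M) above the separated molecules at ωB97M-V/def2-TZVP//B3LYP-D3(BJ)/def2-SVP in the gas phase.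

Last, I move the starting point of the count. The same saddle point then stands as a 7.6 kcal/mol barrier in electronic energy above the complex of the two partners at ωB97M-V/def2-TZVP//B3LYP-D3(BJ)/def2-SVP in the gas phase.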